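On the nitrile oxide `Cl[C:8]#[N+:4][O-:3]`, a chlorine sits on C8, C8 is joined to N4 by a triple bond as drawn, and N4 carries O3. N4 bears the formal positive charge and O3 the formal negative one. The alkene `COC(=O)[C:9](Cl)=[CH2:6]` has two unlike ends: C9 bears a chlorine and the ester group, whereas C6 is a bare methylene end with two hydrogens. The two outer atoms of the nitrile oxide, C8 and O3, can meet the two alkene carbons in two ways, and the reaction `Cl[C:8]#[N+:4][O-:3].COC(=O)[C:9](Cl)=[CH2:6]>>COC(=O)[C@:9]1(Cl)[O:3][N:4]=[C:8](Cl)[CH2:6]1` is one of them. On the substituted carbon at oxygen path, C8-C6 forms and O3-C9 forms, and the ring of `COC(=O)[C@@:9]1(Cl)[CH2:6][C:8](Cl)=[N:4][O:3]1` closes with C9 next to O3. The methylene carbon then stands between C8 and C9. On the substituted carbon at carbon path, C8-C9 forms and O3-C6 forms, and the ring of `COC(=O)[C@:9]1(Cl)[CH2:6][O:3][N:4]=[C:8]1Cl` closes with the methylene carbon next to O3. There, the two carbons that carry chlorine stand side by side in the ring. On both paths the alkene bond C6-C9 drops to a single bond, and C8-N4 goes from the triple bond as drawn to a double bond. Both products have a ring of five atoms.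

The forecaster reasoned that C8 would be the end of the nitrile oxide that engages the alkene most strongly. The forecaster reasoned that the low-lying empty orbital of the alkene should have its largest lobe on C6. C6 would also be the one alkene carbon carrying no substituent. The forecaster expected that C8 would pair with C6 and that O3 would then close onto C9. The forecaster argued that O3 was small and would form its bond late, and that it would tolerate the substituted C9 much better than C8 would. On the rival path C8 would approach C9 and O3 would bond to C6. The forecaster thought that this arrangement would bring two chlorines and the ester group into one region and would mismatch the orbital lobes. The forecaster expected that the path forming the bond between O3 and C9 would have the lower barrier, and it guessed a size for the gap as well.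

Energies are given in electronic energy at ωB97M-V/def2-TZVP//B3LYP-D3(BJ)/def2-SVP in the gas phase, unless something else is named, and a barrier is counted from the separated molecules. The blind forecast that the substituted carbon at oxygen path would have the lower barrier holds: the barrier in electronic energy above the separated molecules at ωB97M-V/def2-TZVP//B3LYP-D3(BJ)/def2-SVP in the gas phase on the substituted carbon at carbon path, 9.4 kcal/mol, is higher than that on the substituted carbon at oxygen path, 7.2 kcal/mol. As for the size of the gap, the blind forecast of 3.0 kcal/mol for the gap by which the substituted carbon at oxygen path would lie below the other, both barriers taken in electronic energy above the separated molecules at ωB97M-V/def2-TZVP//B3LYP-D3(BJ)/def2-SVP in the gas phase, came out 0.8 kcal/mol too large, which counts as a hit.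

The two transition states come next. At each transition state the reacting atoms form a ring of five atoms, and the ester carbonyl group is s-cis to the reacting C6-C9 double bond. By bond order is meant the Wiberg bond order in the IAO basis, by charge the IAO charge, at B3LYP-D3(BJ)/def2-SVP. For the pair of new bonds that puts O3 on C9, the calculation finds lengths of 2.21 Å for C8-C6 and 2.55 Å for O3-C9 at the transition state of the substituted carbon at oxygen path. The rival saddle point has lengths of 2.29 Å for C8-C9 and 2.21 Å for O3-C6 at the transition state of the substituted carbon at carbon path. On the progress of that pair, O3-C6 and C8-C9 are about equally far along at the transition state of the substituted carbon at carbon path. Along the reaction coordinate, the transition state is early in both paths.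

Now the two barriers can be set side by side. The substituted carbon at oxygen path is favoured over the substituted carbon at carbon path, of the paths computed: the barrier in electronic energy above the separated molecules at ωB97M-V/def2-TZVP//B3LYP-D3(BJ)/def2-SVP in the gas phase of the substituted carbon at carbon path lies 2.2 kcal/mol above that of the substituted carbon at oxygen path.

What sets the two saddle points apart is the next question, and the atoms of the nitrile oxide come up for it. On these atoms, the two paths are about the same in the charge on C8 and the charge on O3, all at the transition state. The alkene carbons remain to be read. Here the computed structure carries a charge of -0.28 e on C6 at the transition state of the substituted carbon at oxygen path and a charge of -0.05 e on C9. The rival structure carries a charge of -0.21 e on C6 at the transition state of the substituted carbon at carbon path and a charge of -0.08 e on C9.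

Beyond the saddle points lie the two rings drawn at the start, and for them the reaction energy in electronic energy between the separate, relaxed molecules of the two sides at ωB97M-V/def2-TZVP//B3LYP-D3(BJ)/def2-SVP in the gas phase on the substituted carbon at oxygen path, -60.2 kcal/mol, is lower than that on the substituted carbon at carbon path, -54.6 kcal/mol. A second pair of barriers stands beside these: the barrier in electronic energy above the separated molecules at B3LYP-D3(BJ)/def2-SVP in the gas phase on the substituted carbon at oxygen path, 1.8 kcal/mol, is lower than that on the substituted carbon at carbon path, 4.6 kcal/mol.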